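The bonds to be made and broken are named by the labels of the reaction `c1ccc([N-:1][N+:8]#[CH:2])cc1.C1C[C:7](=[O:3])C1>>c1ccc([N:1]2[N:8]=[CH:2][O:3][C:7]23CCC3)cc1`. The step drawn here, read from left to right, is a 1,3-dipolar cycloaddition of a nitrile imine to a carbonyl group. Two bonds have to be made, C2-O3 and N1-C7, and every pair of atoms joined on the left stays joined on the right. The change at C2-N8 and O3-C7 is one of order. C2-N8 is a triple bond in the nitrile imine and drops to a double bond. O3-C7 is the double bond of the carbonyl group and drops to a single bond. N8-N1 is drawn as a single bond on both sides. The nitrile imine `c1ccc([N-:1][N+:8]#[CH:2])cc1` is a chain of three atoms, N1, N8 and C2. N1 bears the phenyl group and the formal negative charge. N8, the middle atom, bears the formal positive charge and is bound to N1 and C2 alone. C2 is the terminal carbon and bears one hydrogen atom as its sole substituent. The partner `C1C[C:7](=[O:3])C1` is cyclobutanone: C7 is the carbonyl carbon and a member of a four-membered ring, which three methylene groups complete, and O3 is the carbonyl oxygen, bound to C7 alone. The product `c1ccc([N:1]2[N:8]=[CH:2][O:3][C:7]23CCC3)cc1` holds a new five-membered ring of N1, N8, C2, O3 and C7 and carries no formal charge. C7 now bears O3, N1 and two methylene groups, and it is the spiro atom shared by the five-membered ring and the four-membered ring. C2 now bears O3 and its hydrogen atom, and N1 bears C7 and the phenyl group. Geometries from B3LYP-D3(BJ)/def2-SVP; on them electronic energies in the gas phase, barriers from the separated molecules. From B3LYP-D3(BJ)/def2-SVP to ωB97M-V/def2-TZVP this step's barrier goes from 5.8 kcal/mol to 8.3 kcal/mol: by +2.5 kcal/mol. In its class, 35 steps computed alike, the same change comes to +2.4 kcal/mol in the median and to between +1.5 kcal/mol and +4.5 kcal/mol in eight of ten: this step lies inside that span. A next step of this class computed alike: its barrier at B3LYP-D3(BJ)/def2-SVP plus the class's median, give or take 2.1 kcal/mol, is what to expect at ωB97M-V/def2-TZVP: it held in eight of ten or more of these steps. For this step too the sum came within the allowance: 8.2 kcal/mol, 0.1 kcal/mol from its barrier at ωB97M-V/def2-TZVP; without the median added the miss is 2.5 kcal/mol; this step is itself among the 35 steps counted.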